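Start with what you can read off the drawing: `C[C:2](=O)[O:1]/[CH:6]=[CH:3]\[C:4](c1cccc(F)c1)=[O:9]>>C[C:2](=O)[O:9]/[C:4](c1cccc(F)c1)=[CH:3]\[CH:6]=[O:1]`. On the left, C2 carries a methyl group and a carbonyl oxygen and is bonded to O1. O1 sits on C6, C6 is double-bonded to C3, and C3 is joined to C4, which bears the ketone oxygen O9 and a fluorophenyl ring. Which bonds must change? O9-C2 forms and O1-C2 breaks. C4-C3 and C6-O1 each rise to a double bond, and O9-C4 and C3-C6 each drop to a single bond.

As drawn, from left to right, this step is a 1,5-shift of an acyl group between the two oxygens of an enol ester of a 1,3-dicarbonyl compound.

What would this cost, judged from the structures alone? The forecaster pictured C2 as a tetrahedral acyl carbon bound to both oxygens at once. It reasoned that the old acyl carbon-oxygen bond would be partly broken and that the new one would be only partly formed. It also expected the enone conjugation to be interrupted. The forecaster judged that the fluorophenyl ring would offer no strong electronic help. And the reaction energy? The forecaster reasoned that the gain from a more substituted alkene should be roughly offset by trading a conjugated aryl ketone carbonyl for an aldehyde carbonyl. It expected the balance to lean uphill, because an aldehyde should be less stable than a conjugated ketone.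

So how high is the barrier? First, the convention: barriers are counted from the reactant at its lowest located minimum; unless something else is named they are given in electronic energy, in the gas phase, at ωB97M-V/def2-TZVP//B3LYP-D3(BJ)/def2-SVP. The calculation arrives at a barrier in electronic energy above the reactant at its lowest located minimum at ωB97M-V/def2-TZVP//B3LYP-D3(BJ)/def2-SVP in the gas phase that comes to 16.4 kcal/mol. The blind forecast of 29.0 kcal/mol for the barrier in electronic energy above the reactant at its lowest located minimum at ωB97M-V/def2-TZVP//B3LYP-D3(BJ)/def2-SVP in the gas phase was 12.6 kcal/mol too high.

Now walk up the kinds of energy. Your next stop is a barrier in electronic energy with zero-point energy above the reactant at its lowest located minimum at ωB97M-V/def2-TZVP//B3LYP-D3(BJ)/def2-SVP in the gas phase that comes to 15.8 kcal/mol. After that you meet a barrier in enthalpy above the reactant at its lowest located minimum at ωB97M-V/def2-TZVP//B3LYP-D3(BJ)/def2-SVP in the gas phase that comes to 15.2 kcal/mol. The harmonic treatment then yields a barrier in free energy (harmonic, 1 atm) above the reactant at its lowest located minimum at ωB97M-V/def2-TZVP//B3LYP-D3(BJ)/def2-SVP in the gas phase that comes to 17.2 kcal/mol. What happens with the low modes handled differently? You find a barrier in free energy (low modes after Grimme, 1 atm) above the reactant at its lowest located minimum at ωB97M-V/def2-TZVP//B3LYP-D3(BJ)/def2-SVP in the gas phase that comes to 16.5 kcal/mol. A standard state says at which concentration of dissolved species a free energy is counted. The last rung brings a barrier in free energy (low modes after Grimme, 1 M) above the reactant at its lowest located minimum at ωB97M-V/def2-TZVP//B3LYP-D3(BJ)/def2-SVP in the gas phase that comes to 16.5 kcal/mol.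

Where does the count begin? The path has a starting minimum of its own, and the calculation gives it a barrier in electronic energy above the minimum at the reactant end of the path at ωB97M-V/def2-TZVP//B3LYP-D3(BJ)/def2-SVP in the gas phase that comes to 14.4 kcal/mol.

Where does the step lead? The path ends with a 0.5 kcal/mol reaction energy in electronic energy between the minima at the two ends of the path at ωB97M-V/def2-TZVP//B3LYP-D3(BJ)/def2-SVP in the gas phase. The geometry level shows a 0.0 kcal/mol reaction energy in electronic energy between the minima at the two ends of the path at B3LYP-D3(BJ)/def2-SVP in the gas phase. You also get a 2.6 kcal/mol reaction energy in electronic energy between the separate, relaxed molecules of the two sides at ωB97M-V/def2-TZVP//B3LYP-D3(BJ)/def2-SVP in the gas phase. The blind forecast of 2.0 kcal/mol for the reaction energy in electronic energy between the separate, relaxed molecules of the two sides at ωB97M-V/def2-TZVP//B3LYP-D3(BJ)/def2-SVP in the gas phase was 0.6 kcal/mol too low, which counts as a hit.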